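`CS[C:8]([O:5][CH2:9][C:7](C(C)(C)C)=[CH2:3])=[S:2]`

The ring in which the bonds change runs through six atoms, S2, C8, O5, C9, C7 and C3, labelled in the reaction as drawn: `CS[C:8]([O:5][CH2:9][C:7](C(C)(C)C)=[CH2:3])=[S:2]>>CS[C:8](=[O:5])[S:2][CH2:3][C:7](C(C)(C)C)=[CH2:9]`. The reactant is a xanthate with an allylic group on oxygen. Its central carbon C8 carries a double bond to the sulfur S2, a single bond to the oxygen O5 and a methylsulfanyl group. O5 is joined to the methylene carbon C9, C9 is joined to C7, and C7 carries a double bond to the methylene end C3. A tert-butyl group sits on C7, the middle carbon of the allyl part, and C9 and C3 bear no group beyond their hydrogens. In the single step drawn, S2 attacks C3, the new bond S2-C3 forms, and O5-C9 breaks. Within the same step, C8-O5 rises to a double bond and S2-C8 drops to a single bond, while C9-C7 rises to a double bond and C7-C3 drops to a single bond. The product is a dithiocarbonate in which C8 bears O5 as a carbonyl oxygen, S2 bears the allyl part through C3, and C9 is the new methylene end.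

As drawn, this reaction is a [3,3] rearrangement of an O-allylic thiono compound to the S-allylic thiolo compound, drawn as one step; a card (a summary in numbers, counted over reactions of one class) of that class is counted over 40 such reactions that we have computed ourselves; they all start from an O-allylic S-methyl xanthate, N,N-dimethylthionocarbamate, O-methyl thionocarbonate or thionoester, and bear on the allyl part no group, one group on the middle carbon, or two methyl groups on the carbon that bears oxygen or the far end carbon; where a reaction has more than one path, the card counts the one that passes through a boat-shaped saddle point. A barrier counts from the minimum at the reactant end of the path; all energies are electronic, at ωB97M-V/def2-TZVP//B3LYP-D3(BJ)/def2-SVP in the gas phase. The card's median barrier is 31.5 kcal/mol, and eight of ten of its barriers lie between 26.7 kcal/mol and 34.3 kcal/mol. As an estimate for a member left out, the median of the others has a mean absolute error of 2.1 kcal/mol; for 65% of the members it lies within two kcal/mol. Left out in its turn, this reaction is given 31.5 kcal/mol. 30.5 kcal/mol is the barrier from this reaction's own calculation. The range of eight in ten of the card's barriers has this one inside it. At 1.0 kcal/mol too high, the estimate's miss is smaller than the card's mean error of 2.1 kcal/mol. At the saddle point, S2-C3 spans 2.43 Å to 2.67 Å over the card's middle eight tenths, is estimated at 2.58 Å and calculated at 2.61 Å; O5-C9 spans 1.83 Å to 1.94 Å over the card's middle eight tenths, is estimated at 1.90 Å and calculated at 1.94 Å.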